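The bonds to be made and broken can be read from the atom labels of the reaction as drawn: `Fc1c(F)c(F)c(-c2cc[n:3]cc2)c(F)c1F.[CH2:8]1[O:6][O:2]1>>Fc1c(F)c(F)c(-c2cc[n+:3]([O-:6])cc2)c(F)c1F.[CH2:8]=[O:2]`. The step drawn here, read from left to right, is an oxidation of a pyridine at nitrogen to its N-oxide by a dioxirane. One bond forms, N3-O6, and two break, O6-O2 and O6-C8. All three sit on O6, the oxygen that passes from the ring of the dioxirane to the nitrogen of the pyridine. The pyridine `Fc1c(F)c(F)c(-c2cc[n:3]cc2)c(F)c1F` is a six-membered ring with one nitrogen, and that nitrogen, N3, has two ring carbons as its neighbours and carries neither hydrogen nor substituent. Each of these two carbons bears a hydrogen, as do the two ring carbons beyond them. The ring carbon opposite N3 carries a pentafluorophenyl group: a benzene ring joined through one carbon, with fluorine on each of its other five carbons. The dioxirane `[CH2:8]1[O:6][O:2]1` is a three-membered ring of one carbon and two oxygens. Its carbon, C8, is a methylene end with two hydrogens, bonded to both O2 and O6, and those two oxygens are joined to each other by O6-O2. New in `[O-:6][n+:3]1ccc(-c2c(F)c(F)c(F)c(F)c2F)cc1` is the oxygen on the ring nitrogen: N3 now bears a formal plus charge and O6 a formal minus charge. In `[CH2:8]=[O:2]`, O2-C8 rises to a double bond, and O2 is a terminal oxygen on C8. On geometries from B3LYP-D3(BJ)/def2-SVP throughout: electronic energies in the gas phase, with barriers from the separated molecules. Between B3LYP-D3(BJ)/def2-SVP and ωB97M-V/def2-TZVP this step's barrier moves by +10.9 kcal/mol: from 11.3 kcal/mol to 22.2 kcal/mol. Eight of ten of the 33 steps of its class computed alike show a move between +10.6 kcal/mol and +11.9 kcal/mol, with a median of +11.1 kcal/mol: this step lies inside that span. The barrier at ωB97M-V/def2-TZVP of a next step computed alike is estimated by its barrier at B3LYP-D3(BJ)/def2-SVP with the class's median added, give or take 0.8 kcal/mol: it held in eight of ten or more of these steps. This step's own barriers, 11.3 kcal/mol at B3LYP-D3(BJ)/def2-SVP and 22.2 kcal/mol at ωB97M-V/def2-TZVP, differ by 10.9 kcal/mol; the sum comes to 22.4 kcal/mol with the median, 0.2 kcal/mol away: within the allowance. The 33 steps counted include this step.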